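Which bonds change in `CS[C:2]([O:8][C:4](C)(C)[CH:7]=[CH2:9])=[S:6]>>CS[C:2](=[O:8])[S:6][CH2:9][CH:7]=[C:4](C)C`, what is the barrier of this step in two kinds of calculation, and what can be carried over to a next step?

Start with S6-C9, which has to form, and O8-C4, which has to break. As drawn, from left to right, this step is a concerted [3,3] rearrangement of an O-allylic thiono compound to the S-allylic thiolo compound.

Now take the reactant piece by piece. C2 carries a methylthio group, a double bond to S6 and a single bond to O8. O8 is bonded to C4, a carbon bearing two methyl groups and a vinyl group. The inner carbon of that vinyl group is C7, and its terminal methylene carbon is C9. The six atoms S6, C2, O8, C4, C7 and C9 make up an open chain in the reactant, with S6 and C9 as its ends. At the saddle point these reacting atoms form a ring of six atoms, in a boat shape.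

In the product, S6-C2 drops to a single bond and C2-O8 rises to a double bond. C2 is now a carbonyl carbon with two sulfur atoms on it. C7-C9 drops to a single bond, and C4-C7 rises to a double bond. C9 is now a methylene carbon between S6 and C7.

On geometries from B3LYP-D3(BJ)/def2-SVP throughout: electronic energies in the gas phase, with barriers from the reactant at its lowest located minimum. At B3LYP/def2-SVP this step's barrier is 18.5 kcal/mol, at B3LYP-D3(BJ)/def2-SVP 17.1 kcal/mol: a move by -1.4 kcal/mol. That move has a median of -2.2 kcal/mol in its class (201 steps computed alike) and runs from -3.5 kcal/mol to -1.0 kcal/mol in eight of ten: this step lies inside that span. What carries over to a next step computed alike is the barrier at B3LYP/def2-SVP plus the class's median, with an allowance of 1.3 kcal/mol, as an estimate of the barrier at B3LYP-D3(BJ)/def2-SVP: eight of ten or more of the counted steps lay inside. This step's own barriers, 18.5 kcal/mol at B3LYP/def2-SVP and 17.1 kcal/mol at B3LYP-D3(BJ)/def2-SVP, differ by 1.4 kcal/mol; the class's median added gives a sum of 16.3 kcal/mol, 0.8 kcal/mol away: within the allowance. This step is itself among the 201 steps counted.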